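I start with what is drawn. The reactant is `Cc1cc(N)c[nH]1`, a five-membered ring with one nitrogen. With labels it is `Nc1c[nH:4][c:3]([CH3:8])[cH:5]1`. C3 is a ring carbon. It carries the methyl carbon C8. On one side of C3 sits N4, which bears a hydrogen. On the other side sits C5, a ring carbon with one hydrogen. An amino group sits further round the ring, on the carbon next to C5.

Now the product, `NC1=C[NH+:4]([CH3:8])[C-:3]=[CH:5]1`. The methyl group has moved. C8-C3 breaks. C8-N4 forms. N4 now holds four substituents and a formal positive charge. C3 has no substituent outside the ring and a formal negative charge. The three reacting atoms, C8, C3 and N4, make a ring of three atoms at the transition state.

What would one expect from the structures alone? The forecaster pictured the methyl carbon bridging the two ring atoms, bound in part to both. It reasoned that methyl should migrate poorly, since it has no lone pair and no pi system to hold the bridge. It expected the build-up of charge to add to the cost. The forecaster concluded that the barrier would be very large. It reasoned that the product should be costly in energy, so the transition state should come late. The forecaster thought that the methyl would have to loosen from carbon before it could lean toward nitrogen. It expected no intermediate and no second event.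

I need conventions before I walk the path. On energies: what follows is electronic energy at B3LYP-D3(BJ)/def2-SVP in the gas phase wherever nothing else is named, with each barrier counted from the minimum at the reactant end of the path. On bonds: bond orders are Wiberg bond orders in the IAO basis.

I pick a point on the reactant side of the path. I look at where the methyl carbon stands between its two partners. The calculation finds that at 24% of the stretch of the path in which the bonds change the electronic energy at B3LYP-D3(BJ)/def2-SVP in the gas phase is 81.4 kcal/mol above the minimum at the reactant end of the path, with C8-N4 at 2.14 Å (bond order 0.07), C8-C3 at 1.88 Å (0.83).

How high is the top? The calculation gives a barrier of 107.9 kcal/mol in electronic energy above the minimum at the reactant end of the path at B3LYP-D3(BJ)/def2-SVP in the gas phase. A second level, on the same geometries, gives a barrier of 106.7 kcal/mol in electronic energy above the minimum at the reactant end of the path at ωB97M-V/def2-TZVP//B3LYP-D3(BJ)/def2-SVP in the gas phase. On the height: the blind forecast of 65.0 kcal/mol for the barrier in electronic energy above the minimum at the reactant end of the path at B3LYP-D3(BJ)/def2-SVP in the gas phase came out 42.9 kcal/mol too low.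

Where does the top lie? By the calculation, the transition state comes at 62% of the stretch of the path in which the bonds change. On the position: the blind forecast that the transition state would be late does not hold: judged by how far the bond changes have come, the transition state is central.

Next I look near the product end. The same two distances are what to watch there. The calculation finds that at 95% of the stretch of the path in which the bonds change the electronic energy at B3LYP-D3(BJ)/def2-SVP in the gas phase is 92.3 kcal/mol above the minimum at the reactant end of the path, with C8-N4 at 1.60 Å (bond order 0.88), C8-C3 at 2.25 Å (0.06).

Do the two bonds change one after the other? I take each bond's own midpoint. By the calculation, C8-C3 reaches half of its change at 50% of the stretch of the path in which the bonds change, and C8-N4 reaches half of its change at 62% of that stretch. On the sequence: the blind forecast that C8-C3 would change before C8-N4 along the path has the numbers leaning for it: they put C8-C3 ahead, though not by enough on every measure for a firm call.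

One question is left, the number of events on the path. On that: the forecast that the path would run in one stage holds: the path runs in one stage.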